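The bonds to be made and broken stand in the atom labels of the reaction `C[CH:3]([OH:5])[CH:9](O)[O:7]N>>C[CH:3]([O:7]N)[CH:9](O)[OH:5]`. The steps of one class all share one pattern of changing bonds between the same elements; in this step two carbon-oxygen bonds form and two carbon-oxygen bonds break; the members are steps that start from one molecule, taken from two public data sets and computed anew. Of a structure only the changing bonds, and which of them have an atom in common, decide on membership; 9 non-hydrogen atoms is the largest member's size. The reactant `C[CH:3]([OH:5])[CH:9](O)[O:7]N` is a chain of three carbon atoms with an aminooxy group at one end. All bonds in the drawing are single bonds, and no atom bears a formal charge. C3, the middle carbon, bears a methyl group, one hydrogen and the hydroxyl oxygen O5. Its neighbour C9, the end carbon, bears one hydrogen, a hydroxyl group without a label and the oxygen O7. Each reacting oxygen has one further neighbour: O5 a hydrogen, O7 the nitrogen of the amino group. At C3, the C3-O5 bond breaks and the C3-O7 bond forms; at C9, the C9-O7 bond breaks and the C9-O5 bond forms. At the saddle point the reacting atoms C3, O5, C9 and O7 form a ring of four atoms. New in the product `C[CH:3]([O:7]N)[CH:9](O)[OH:5]` are the aminooxy group on C3, attached through O7, and the hydroxyl group of O5 on C9, beside the unlabelled one. Barriers from the minimum at the reactant end of the path, in electronic energy, in the gas phase, on geometries optimised at B3LYP-D3(BJ)/def2-SVP. From B3LYP/def2-SVP to B3LYP-D3(BJ)/def2-SVP this step's barrier goes from 80.4 kcal/mol to 79.7 kcal/mol: by -0.7 kcal/mol. Its class, 127 steps computed alike, has a median of -0.3 kcal/mol for that change, with eight of ten from -0.6 kcal/mol to 0.0 kcal/mol: this step lies under the lower end of that span. The class's median move is small, -0.3 kcal/mol, so it is the allowance that counts; the barrier at B3LYP-D3(BJ)/def2-SVP of a next step computed alike is estimated by its barrier at B3LYP/def2-SVP with the class's median added, give or take 0.3 kcal/mol: of the steps counted, eight of ten or more bear that out. Left as it stands, this step's 80.4 kcal/mol at B3LYP/def2-SVP lies 0.7 kcal/mol from its barrier at B3LYP-D3(BJ)/def2-SVP; with the median added the sum reads 80.1 kcal/mol and misses by 0.4 kcal/mol: outside the allowance. This step is one of the 127 steps counted.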